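Let us start with what you can read straight off the drawing of `C[C@@H:7]([CH:4]=[O:9])[C:5](=O)[NH2:6]`. C7 is a stereocentre that carries a methyl group, the aldehyde carbon C4 with its oxygen O9, and the amide carbon C5. C5 bears its own carbonyl oxygen and the nitrogen N6, and N6 holds the hydrogen H6. The products are the enol `C/[CH:7]=[CH:4]\[OH:9]` and `O=[C:5]=[NH:6]`.

Which bonds must change to get there? O9-H6 forms. N6-H6 breaks, and C7-C5 breaks as well. C7-C4 rises to a double bond, C4-O9 drops to a single bond, and C5-N6 rises to a double bond. Count the atoms involved: H6, N6, C5, C7, C4 and O9. They close a ring of six atoms in the transition state.

What would you expect from the structures alone? A forecaster who saw no number tried this. The forecaster reasoned that the amide nitrogen should be a poor giver of its hydrogen and that the aldehyde oxygen should be only a moderate taker. It reasoned that cutting a carbon-carbon single bond without a strong pull toward products should be costly, so the barrier was expected to reflect that cost. The forecaster thought that one hydrogen passing from N6 to O9 should make loss of the old bond and gain of the new one two faces of one motion, with neither clearly ahead. The forecaster pictured the hydrogen roughly midway at the top with C7-C5 stretched but still present, so the transition state was expected to be central. The forecaster held that a single cyclic shift with no resting place on the way should run in one stage.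

Now walk along the path with me. Two conventions are needed. On energies, barriers are counted from the minimum at the reactant end of the path; unless something else is named they are given in electronic energy, in the gas phase, at B3LYP-D3(BJ)/def2-SVP. On the bonds, by bond order is meant the Wiberg bond order in the IAO basis, by charge the IAO charge.

Where do the three breaking and forming bonds stand near the reactant end? The calculation gives this starting picture of the ring: at 1% of the stretch of the path in which the bonds change the electronic energy at B3LYP-D3(BJ)/def2-SVP in the gas phase is 8.1 kcal/mol above the minimum at the reactant end of the path, with O9-H6 at 1.75 Å (bond order 0.07), N6-H6 at 1.02 Å (0.83), C7-C5 at 1.67 Å (0.83).

Keep your eye on H6 and on the gap between C7 and C5 as you go on. How high is the top? At the summit the calculation gives a barrier of 40.6 kcal/mol in electronic energy above the minimum at the reactant end of the path at B3LYP-D3(BJ)/def2-SVP in the gas phase. Beside it, on the same geometries, stands a barrier of 45.6 kcal/mol in electronic energy above the minimum at the reactant end of the path at ωB97M-V/def2-TZVP//B3LYP-D3(BJ)/def2-SVP in the gas phase. On the height, the blind forecast of 38.0 kcal/mol for the barrier in electronic energy above the minimum at the reactant end of the path at B3LYP-D3(BJ)/def2-SVP in the gas phase came out 2.6 kcal/mol too low.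

And where on the path is that summit? According to the calculation, the transition state lies at 48% of the stretch of the path in which the bonds change. On its character, the blind forecast that the transition state would be central does not hold: judged by how far the bond changes have come, the transition state is late.

Next, look at the hydrogen itself. Do its two bonds trade places as one motion? On the sequence, the forecast that the two bonds would change together along the path holds: along the path N6-H6 and O9-H6 change together.

Pass over the top now and look at where H6 sits and what remains between C7 and C5. On the product side the calculation finds that at 74% of the stretch of the path in which the bonds change the electronic energy at B3LYP-D3(BJ)/def2-SVP in the gas phase is 36.1 kcal/mol above the minimum at the reactant end of the path, with O9-H6 at 0.99 Å (bond order 0.71), N6-H6 at 1.68 Å (0.15), C7-C5 at 2.34 Å (0.15).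

One question is left: does the path pause anywhere between the ends? On the shape of the path, the blind forecast that the path would run in one stage holds: along the path the bonds change in one stage.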